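The first partner, `CC(C)(C)[CH:6]=[N+:9]=[N-:8]`, carries a tert-butyl group and one hydrogen on C6. C6 is drawn with a double bond to N9, which bears the formal positive charge, and N9 is drawn with a double bond to the terminal N8, which bears the formal negative charge. The second partner, `CC(=O)[C:7]#[CH:3]`, is an alkyne. Its inner carbon C7 holds an acetyl group, and its terminal carbon C3 holds only a hydrogen. In the product `CC(=O)[C:7]1=[CH:3][N:8]=[N:9][C@H:6]1C(C)(C)C` these five atoms are members of one ring. The tert-butyl group and the acetyl group then sit on neighbouring ring atoms, and C6 has become a stereocentre with four single bonds.

Comparison of the drawings on the two sides fixes the bonds that change. Two bonds form: C6-C7 is a new bond between the carbon that bears the tert-butyl group and the carbon that bears the acetyl group, and N8-C3 is a new bond between the terminal nitrogen and the terminal alkyne carbon. C6-N9 drops to a single bond. The triple bond C7-C3 is drawn as a double bond in the product. At the transition state the reacting atoms form a ring of five atoms.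

The drawings leave several things open. Where on the path does the transition state lie? How long are the two new bonds there? Do the bond changes come in one stage or in several? How high is the barrier?

Two conventions are needed for the answers. For the energies, barriers are counted from the complex of the two partners; unless something else is named they are given in electronic energy, in the gas phase, at B3LYP-D3(BJ)/def2-SVP. For the bonds, by bond order is meant the Wiberg bond order in the IAO basis.

The path is followed from the reactant end, and at each stop the things to look at are the two contacts between the partners, carbon to carbon and nitrogen to carbon, and the energy. In the calculation, at 26% of the stretch of the path in which the bonds change the electronic energy at B3LYP-D3(BJ)/def2-SVP in the gas phase is 11.6 kcal/mol above the complex of the two partners, with C6-C7 at 2.48 Å (bond order 0.17), N8-C3 at 2.25 Å (0.23).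

The next thing to look for is the top of the energy profile. The computed path shows that the transition state comes at 36% of the stretch of the path in which the bonds change. As a description of its character, judged by how far the bond changes have come, the transition state is early. How do the two new bonds compare at that point? By the computed bond orders, N8-C3 and C6-C7 are about equally far along at the transition state.

Beyond the top, the same two distances and their bond orders are the quantities to read again, now at the middle of the stretch. There at 50% of the stretch of the path in which the bonds change the electronic energy at B3LYP-D3(BJ)/def2-SVP in the gas phase is 9.6 kcal/mol above the complex of the two partners, with C6-C7 at 2.22 Å (bond order 0.43), N8-C3 at 1.98 Å (0.52).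

The midpoints of the individual bond changes can be located as well. For the carbon-carbon contact, C6-C7 is half changed at 56% of the stretch of the path in which the bonds change, and for the nitrogen-carbon contact, N8-C3 is half changed at 53% of that stretch. On the question of stages, along the path the bonds change in one stage.

What remains is the height of the barrier. The path's own level yields a 12.5 kcal/mol barrier in electronic energy above the complex of the two partners at B3LYP-D3(BJ)/def2-SVP in the gas phase. A single-point energy on the same geometries gives a 14.4 kcal/mol barrier in electronic energy above the complex of the two partners at ωB97M-V/def2-TZVP//B3LYP-D3(BJ)/def2-SVP in the gas phase.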